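Let us put the drawn reaction on the board and read off the groups on the reacting atoms: `CO[C@@]1(C)CCC(C(C)C)=C[C@@H]2[C@H]1CC[C@]2(C)[OH:8].CC(C)[C:1](=O)[n+:7]1ccc(N2CCCC2)cc1.C[C:4](=O)[O-:2]>>CO[C@@]1(C)CCC(C(C)C)=C[C@@H]2[C@H]1CC[C@]2(C)[O:8][C:1](=O)C(C)C.C[C:4](=O)[OH:2].c1c[n:7]ccc1N1CCCC1`. O8 is the hydroxyl oxygen of the substrate, and its carbon also bears a methyl group and two ring carbons. H8 is the hydroxyl hydrogen on O8. C1 is the carbonyl carbon of the isobutyryl pyrrolidinopyridinium; it carries an isopropyl group and is bonded to N7. N7 is the ring nitrogen with the formal positive charge, and a pyrrolidine ring stands on the ring carbon opposite it. O2 carries the formal negative charge of the acetate, whose C4 bears a methyl group.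

Which bonds change? O8-C1 forms and H8-O2 forms; C1-N7 breaks and O8-H8 breaks. What happens here is an acyl transfer from an acyl pyridinium ion to an alcohol, with a carboxylate taking the proton.

What should we look for at the saddle point? In the gas phase the forecaster expected the cation to hold the acetate strongly. It reasoned that this attraction must be partly reorganised at the transition state and that this should raise the barrier. The forecaster thought the pyrrolidino group would stabilise the cation and make the acyl group somewhat less reactive. The forecaster argued that acetate in the gas phase would be a strong base, and that it would pull the proton and make O8 much more nucleophilic. The forecaster pictured C1-N7 as stretched at the saddle point but unbroken. The forecaster expected the proton to be largely transferred there because acetate should bind it strongly and the developing alkoxide should need charge relief; the second reason is mistaken, since losing the proton creates an alkoxide's charge rather than relieving it.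

Now we turn to the saddle point itself. The optimised structure has 1.91 Å for O8-C1 and 1.24 Å for H8-O2 and 1.54 Å for C1-N7 and 1.18 Å for O8-H8 in the transition state. For comparison, the reactants show a C1-N7 distance of 1.48 Å at the path's start and an O8-H8 distance of 1.00 Å at the start of the path. The products show O8-C1 at 1.36 Å in the path's last minimum and an H8-O2 distance of 0.98 Å in the path's last minimum. On the breaking carbon-nitrogen bond, the blind forecast of 1.95 Å for C1-N7 at the saddle proved 0.41 Å too long. The forecast of 1.08 Å for H8-O2 proved 0.16 Å too short.

We can add a second measure to these lengths. The bond orders are of Wiberg's kind, from GFN2-xTB. In those terms we read O8-C1 with a bond order of 0.36 at the transition state beside C1-N7 with a bond order of 0.80. Around H8 the computation yields O8-H8 with a bond order of 0.44 and H8-O2 with a bond order of 0.39. The acetate carries C4-O2 with a bond order of 1.34.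

How high is the climb to this saddle point? Both energies and geometries are those of a neural network potential named OrbMol v2. The potential mimics ωB97M-V/def2-TZVPD. Each electronic energy carries a correction from a small network taught on like steps at the potential's target DFT level. The measure is gas-phase electronic energy, from the starting minimum; in that minimum the molecules lie together as one complex. Here this step has an activation barrier of 6.9 kcal/mol. The blind guess of 16.0 kcal/mol for the barrier lay 9.1 kcal/mol too high. The balance of the step is an energy change of -13.2 kcal/mol between the path's two minima, with the products still together as one complex. The barrier is counted from a single conformer and arrangement of the partners, and a lower one is not ruled out. The electronic energies contain no zero-point energy, while a hydrogen moves in this step. The path ends with the pyridine off the carbon, and a shallow adduct in between cannot be ruled out at the reference level.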